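Here is the drawing, and I want you to look at which groups sit on the reacting atoms: `C[C:4](C)=[N+:8](c1c(F)c(F)c(F)c(F)c1F)[BH3-:1]>>C[CH:4](C)[N:8](c1c(F)c(F)c(F)c(F)c1F)[BH2:1]`. As drawn, from left to right, this step is a hydride shift from boron to carbon in the Lewis adduct of a borane and an imine. The step starts from the Lewis adduct of the borane and the imine, and the B-N bond stays; the saddle point and the path are computed here for that adduct alone, in the gas phase.

What do you find on the left? Boron B1 carries three hydrogens, and I will call the one that moves H1. B1 also has a bond to nitrogen N8, which gives four bonds at boron and a formal negative charge on that atom. N8 bears the formal positive charge. Its partners are B1, C4 and a pentafluorophenyl group, a benzene ring with fluorine on each of its five free carbons. And C4? It holds two methyl groups and is joined to N8 by the double bond of the imine.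

Now, which bonds change? H1 passes from B1 to C4: B1-H1 breaks and H1-C4 forms. C4-N8 drops to a single bond. What stands on the right? On N8 you now have an isopropyl group, with C4 as the carbon bound to nitrogen, bearing H1 and the two methyl groups. Are there formal charges in this molecule? None. B1 has three bonds, two of them to hydrogen, and N8 has three single bonds, to B1, C4 and the ring.

The level is B3LYP-D3(BJ)/def2-SVP throughout, and the kind of energy is electronic; as its zero a barrier has the reactant at its lowest located minimum; the structures are the gas-phase ones throughout, and a solvent model is laid on them in single-point calculations. This step has a barrier of 26.7 kcal/mol in the gas phase and one of 29.3 kcal/mol in a conductor-like polarizable continuum model of acetonitrile; the shift with the change of medium is +2.6 kcal/mol. Across the 108 steps counted in this class, the same change of medium shifts the barrier by +2.7 kcal/mol in the median, and by +1.9 kcal/mol to +3.3 kcal/mol in eight of ten; this step is one of the counted; it lies within that span. Should a further step of the class come up, add 2.7 kcal/mol to the value in the gas phase, and the result estimates that step's barrier in the conductor-like model of acetonitrile, the margin being 0.8 kcal/mol (so far does the span reach from its median); what the margin covers is the shift's spread among the counted steps, not a model's error. Worked through for this step, 26.7 kcal/mol plus 2.7 kcal/mol equals 29.4 kcal/mol; the calculation in the conductor-like model of acetonitrile gives 29.3 kcal/mol; the gap, 0.1 kcal/mol, lies inside the margin; without the 2.7 kcal/mol of the rule the gap is 2.6 kcal/mol.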